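A: Begin with the neighbours of the aryl ring on this fused pyridine: `C[O:9][c:8]1[c:7]([cH:10]ccc1)-[c:1]1[c:4](c(nc2[c:6]1c([NH2:3])c(C(=O)c1ccc(C)cc1)s2)N)[C:2]#N`. The moving part is the bond C7-C1, which joins a methoxyphenyl ring to the pyridine ring.

B: Of the four atoms beside the axis, C10 bears a hydrogen, C8 bears a methoxy group, C6 belongs to a fused ring and C4 bears a cyano group. The frame also holds a thiophene ring, fused to the pyridine ring, and that thiophene ring carries an amino group and a methylphenyl ketone.

A: What kind of motion is this?

B: What happens here is a rotation about the bond that joins two aromatic rings, through the flat form.

A: Which atoms pair up on the way through?

B: In the flat form C8 lines up with C6, and C10 with C4.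

A: Where do the geometries and energies come from?

B: The source of both geometries and energies is the neural network potential OrbMol v2.

A: A forecaster saw only the drawing and the motion. C1 looked blocked on both sides, by the linear cyano group at C4 and by the amino group beside C6, whose hydrogen H3 pointed straight at the aryl ring. That argued for a start close to perpendicular, tilted a little as H3 leaned toward O9 or the aryl face. In the flat form, the forecaster judged that C10 and H10 would slide past the slim cyano group at moderate cost, and placed the severe contact on the other side, where C8 and O9 were driven into the amino group. An attraction between O9 and H3 seemed likely to soften this a little, while the amino group could pyramidalise and turn away, the methoxy methyl could point clear, the bond C7-C1 could stretch, and both rings could bow. The forecaster still judged the barrier high, with relief through bending keeping it from the extreme.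

B: How did the twist turn out?

A: The twist about C7-C1 reads 20° at the saddle, against about 75° at the start and about 70° at the end. On the twist at the start the forecaster named 80°, which is about 5° too wide.

B: And the contact on the methoxy side?

A: Here H3 belongs to the amino group on the thiophene carbon bonded to C6, and O9 is the methoxy oxygen on C8. H3···O9 is 2.0 Å in the transition state, against 3.1 Å at the start and 2.9 Å at the end. Where C8 passes C6, the nearest approach is O9···H3 at 2.01 Å.

B: What about the opposite edge of the ring?

A: H10 is the hydrogen on C10, and C2 is the nitrile carbon on C4. At the transition state, where C10 meets C4, H10···C2 is down to 2.17 Å.

B: How do the bond and the angles at the axis behave?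

A: C7-C1 is 1.49 Å at the start, 1.50 Å in the transition structure and 1.49 Å at the end. The angle C8-C7-C1 is 119° at the start, 128° at the saddle point and 119° at the end. The torsion C8-C7-C1-C4 is 171° in the transition structure.

B: What reference stands behind these numbers?

A: The potential approximates ωB97M-V with def2-TZVPD.

B: Which energy scale applies?

A: Barriers count from the first minimum, in gas-phase electronic energy. The path crosses a saddle point 33.7 kcal/mol above the start. The path began from a single starting conformer.

B: How did the forecast do on that climb?

A: For the barrier the forecast came to 27.0 kcal/mol, 6.7 kcal/mol too low.

B: How do the two end points compare?

A: End minus start comes to 0.5 kcal/mol, and the two count as level.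

B: What about the other passage?

A: Only this passage was computed, not the one that brings C8 past C4.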